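`CC[C@:7](C(OC)OC)([C:3](=[O:9])[O-:4])[N+:1](=O)[O-:5]`

Trust nothing yet and count what stands on C7 as drawn. It bears four groups: an ethyl group, a dimethoxymethyl group, the carboxylate carbon C3 and the nitro nitrogen N1. It carries no hydrogen, and the drawing marks it as a stereocentre. C3 holds O9, drawn double, and O4, drawn single and with a negative charge. N1 carries a formal positive charge and holds O5, which has a negative charge of its own, beside a second oxygen drawn double. Two negative charges and one positive charge stand in the drawing of this anion.

The step as drawn is this: `CC[C@:7](C(OC)OC)([C:3](=[O:9])[O-:4])[N+:1](=O)[O-:5]>>CC/[C:7](C(OC)OC)=[N+:1](\[O-])[O-:5].[C:3](=[O:9])=[O:4]`. The step drawn here, read from left to right, is a loss of carbon dioxide from a nitroacetate anion.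

Now hold the two sides against each other. C3-C7 breaks, and the drawing shows one bond breaking and none forming. O4-C3 rises to a double bond. O4 and O9 both stay on C3, and these three atoms leave as carbon dioxide, which carries no charge as drawn. C7-N1 rises to a double bond, and the bond from N1 to its second oxygen drops to a single bond. On the right N1 holds two oxygens with negative charges, O5 among them. C7 has three neighbours there, and the stereocentre of the left side is gone. The ethyl group and the dimethoxymethyl group stand on C7 on both sides, drawn alike.

All of that is bookkeeping of atoms. The drawing leaves open how the breaking bond looks along the way, what the step costs and where the top of the path lies. Those need a calculation. Unless something else is named, an energy here is an electronic energy at B3LYP-D3(BJ)/ma-def2-SVP (with p functions on hydrogen) in a conductor-like polarizable continuum model of water and a barrier is counted from the minimum at the reactant end of the path; the geometries were optimised in that medium too. Charges are IAO charges and bond orders are Wiberg bond orders in the IAO basis.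

Take C3-C7, the bond that breaks: how long is it at the opening of the stretch, and what bond order does it have? 1% into the stretch of the path in which the bonds change, the electronic energy at B3LYP-D3(BJ)/ma-def2-SVP (with p functions on hydrogen) in a conductor-like polarizable continuum model of water stands at 2.5 kcal/mol above the minimum at the reactant end of the path; C3-C7 is 1.66 Å long (bond order 0.78).

Is C3-C7 still a bond at the middle of that stretch? 50% into that stretch the energy stands at 10.3 kcal/mol; C3-C7 is 2.10 Å long (bond order 0.38).

The path goes on beyond the point at 50% of that stretch: the energy there is still 6.3 kcal/mol above the minimum at the product end of the path. The calculation finds a 4.0 kcal/mol reaction energy at B3LYP-D3(BJ)/ma-def2-SVP (with p functions on hydrogen) in a conductor-like polarizable continuum model of water, in electronic energy, between the minima at the two ends of the path.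

Where does the transition state lie? The transition state is reached at 61% of the stretch of the path in which the bonds change.

And how high is it? The climb to it comes out as a 10.7 kcal/mol barrier at B3LYP-D3(BJ)/ma-def2-SVP (with p functions on hydrogen) in a conductor-like polarizable continuum model of water, in electronic energy, above the minimum at the reactant end of the path. A second calculation gives a 15.1 kcal/mol barrier at ωB97M-V/def2-TZVP//B3LYP-D3(BJ)/ma-def2-SVP (with p functions on hydrogen) in a conductor-like polarizable continuum model of water, in electronic energy, above the minimum at the reactant end of the path.

At what point has C3-C7 made half of its change? C3-C7 has made half of its change by 47% of the stretch of the path in which the bonds change. Along the path the bonds change in one stage.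

How far has the bond change come at the transition state? Judged by how far the bond change has come at the transition state, 69% (under 40% early, over 60% late), the transition state is late; the per cent of the stretch says where it lies on the way, which is another measure.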